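Structures first: `C[N:4]=[N+:5]=[N-:3].CN(c1ccccc1)[C:9]#[N:1]>>CN(c1ccccc1)[c:9]1[n:4](C)[n:5][n:3][n:1]1`. Partner A is `C[N:4]=[N+:5]=[N-:3]`, which bears N3, N4 and N5, and partner B is `CN([C:9]#[N:1])c1ccccc1`, which bears N1 and C9. N4 carries a methyl group and sits at one end of the three-nitrogen chain, with N5 in the middle and N3 at the other end. N3 carries no substituent. C9 is the carbon of the cyano group, and it is joined to an amine nitrogen that bears a methyl group and a phenyl ring. N1 is the terminal nitrogen of the cyano group and carries nothing either. So of the four atoms that have to meet, two carry substituents and two are bare.

As drawn, from left to right, this step is a 1,3-dipolar cycloaddition of an organic azide to a cyano group.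

Two bonds form: N4-C9 and N3-N1. The product ring as drawn has five members, one carbon and four nitrogens, and the amine nitrogen with its methyl group and phenyl ring stays attached to it as a side group. The methyl group of the chain ends up on a ring nitrogen, next to the carbon.

Open questions for myself: how long are the two new contacts at the saddle point, and is one of them further along? What happens meanwhile to the bonds already in the drawing? Which partner gives electrons, and what does it cost to bend each one into shape? How high is the climb, and where does the step end?

Start at the saddle point. The calculation finds a single imaginary frequency of 438i cm-1 and lengths of 1.97 Å for N4-C9 and 2.07 Å for N3-N1 at the transition state, with the reacting atoms in a ring of five atoms. The path has a single stage, and this is an early transition state.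

For the next part, charges are IAO charges and bond orders are Wiberg bond orders in the IAO basis, at B3LYP-D3(BJ)/def2-SVP. How far has each new bond come? The optimised structure has an N4-C9 bond order of 0.38 at the transition state and an N3-N1 bond order of 0.37. The bonds already present in the drawing come out with an N4-N5 bond order of 1.40, an N5-N3 bond order of 2.10 and a C9-N1 bond order of 2.36. In terms of progress, N4-C9 has covered 31% of the way to its product bond order, and N3-N1 has covered 28% of the way to its product bond order. At the transition state, N4-C9 and N3-N1 are about equally far along.

Which partner gives electrons? Partner A has given up 0.06 e of charge at the transition state, and partner B has taken up 0.06 e of charge at the transition state. The substituted end of partner A shows N4 with a charge of -0.29 e at the reactant end of the path and N4 with a charge of -0.20 e at the transition state. Its bare end, in the same way, shows N3 with a charge of -0.20 e at the reactant end of the path and N3 with a charge of -0.08 e at the transition state.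

The level is ωB97M-V/def2-TZVP//B3LYP-D3(BJ)/def2-SVP in the gas phase, the energies are given in electronic energy and a barrier is counted from the complex of the two partners, unless something else is named. Turning to the frontier orbitals, the gap from the HOMO of partner A to the LUMO of partner B at B3LYP-D3(BJ)/def2-SVP, 6.4 eV, is larger than the gap from the HOMO of partner B to the LUMO of partner A at B3LYP-D3(BJ)/def2-SVP, 5.5 eV.

What does the bending cost? The electronic distortion energy of partner A at B3LYP-D3(BJ)/def2-SVP in the gas phase, 23.4 kcal/mol, is larger than that of partner B, 13.1 kcal/mol. Against that stands an electronic interaction energy of -16.3 kcal/mol between the two distorted partners at the transition state at B3LYP-D3(BJ)/def2-SVP in the gas phase.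

How high is the climb? This step has a barrier that comes to 31.4 kcal/mol above the complex of the two partners, in electronic energy at ωB97M-V/def2-TZVP//B3LYP-D3(BJ)/def2-SVP in the gas phase.

Where does the step end? The ring closure comes with a reaction energy that comes to -30.7 kcal/mol between the minima at the two ends of the path, in electronic energy at ωB97M-V/def2-TZVP//B3LYP-D3(BJ)/def2-SVP in the gas phase.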